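`CO[C:5](=[CH2:2])[O:7][CH2:4][C:8](C(F)(F)C(F)(F)F)=[CH2:3]`

Start with the ring of atoms in which the bonds change, and trace it with your finger: C2, C5, O7, C4, C8, C3, and back to C2. In the reactant `CO[C:5](=[CH2:2])[O:7][CH2:4][C:8](C(F)(F)C(F)(F)F)=[CH2:3]` this is an open chain, with the two methylene ends C2 and C3 unconnected. At the saddle point the reacting atoms form a ring of six atoms, in a boat shape.

What has to happen along that chain? Read it off the two drawn structures. C2-C3 forms, and that is the one new bond. O7-C4 breaks, and that is the one bond given up. Around them the double bonds change places. C2-C5 drops to a single bond, while C5-O7 rises to a double bond. The carbon bearing the methoxy group ends up as the carbon of an ester group. On the other side C8-C3 drops to a single bond and C4-C8 rises to a double bond. The pentafluoroethyl group stays on C8 throughout, and the product is `CO[C:5]([CH2:2][CH2:3][C:8](C(F)(F)C(F)(F)F)=[CH2:4])=[O:7]`.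

Now the questions that the drawing leaves open. How high is the saddle point above the reactant? And how does that height read when the energy is evaluated in other ways on the same set of structures? You need a convention here. Note it once: barriers are counted from the reactant at its lowest located minimum; unless something else is named they are given in electronic energy, in the gas phase, at B3LYP-D3(BJ)/def2-SVP.

With that settled, the optimisation of the saddle point and of the minima on both sides yields a 21.4 kcal/mol barrier in electronic energy above the reactant at its lowest located minimum at B3LYP-D3(BJ)/def2-SVP in the gas phase. For the step as a whole you get a -35.4 kcal/mol reaction energy in electronic energy between the separate, relaxed molecules of the two sides at B3LYP-D3(BJ)/def2-SVP in the gas phase.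

Take the other levels in the order of their names, each as a single point on those structures. What comes of the triple-zeta basis set with the functional kept? The answer is a 20.9 kcal/mol barrier in electronic energy above the reactant at its lowest located minimum at B3LYP-D3(BJ)/def2-TZVP//B3LYP-D3(BJ)/def2-SVP in the gas phase. Set beside the starting value, in electronic energy in the gas phase, the change from B3LYP-D3(BJ)/def2-SVP to B3LYP-D3(BJ)/def2-TZVP//B3LYP-D3(BJ)/def2-SVP moves the barrier, counted from the reactant at its lowest located minimum, by 0.5 kcal/mol, which counts as about the same.

Next, two levels that share a functional of their own. One of them returns a 26.7 kcal/mol barrier in electronic energy above the reactant at its lowest located minimum at M06-2X/6-311+G(d,p)//B3LYP-D3(BJ)/def2-SVP in the gas phase. As for the shift, in electronic energy in the gas phase, the change from B3LYP-D3(BJ)/def2-SVP to M06-2X/6-311+G(d,p)//B3LYP-D3(BJ)/def2-SVP raises the barrier, counted from the reactant at its lowest located minimum, by 5.3 kcal/mol. Its companion delivers a 27.5 kcal/mol barrier in electronic energy above the reactant at its lowest located minimum at M06-2X/def2-TZVP//B3LYP-D3(BJ)/def2-SVP in the gas phase. Here in electronic energy in the gas phase, the change from B3LYP-D3(BJ)/def2-SVP to M06-2X/def2-TZVP//B3LYP-D3(BJ)/def2-SVP raises the barrier, counted from the reactant at its lowest located minimum, by 6.1 kcal/mol.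

One level remains, and you find a 26.1 kcal/mol barrier in electronic energy above the reactant at its lowest located minimum at ωB97X-D/def2-TZVP//B3LYP-D3(BJ)/def2-SVP in the gas phase. For this one, in electronic energy in the gas phase, the change from B3LYP-D3(BJ)/def2-SVP to ωB97X-D/def2-TZVP//B3LYP-D3(BJ)/def2-SVP raises the barrier, counted from the reactant at its lowest located minimum, by 4.7 kcal/mol.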